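`C[C:9]#[N+:8][N-:2]c1ccccc1.FC(F)(F)[C:1]#[N:6]`

Start on the left of the arrow and look at what sits on each atom that will react. C9 carries a methyl group and is triply bonded to N8, which bears a formal plus charge. Next to N8 stands N2, with a formal minus charge and a phenyl group. You have a chain of three atoms, C9, N8 and N2, with a substituent at each of its two ends and none in the middle. In the second molecule, C1 carries a trifluoromethyl group and is triply bonded to N6, and N6 carries nothing else. Here is the whole reaction as drawn: `C[C:9]#[N+:8][N-:2]c1ccccc1.FC(F)(F)[C:1]#[N:6]>>C[c:9]1[n:8][n:2](-c2ccccc2)[c:1](C(F)(F)F)[n:6]1`. As drawn, from left to right, this step is a 1,3-dipolar cycloaddition of a nitrile imine to a cyano group.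

Now compare the two sides, as you would at the board. On the right you see a new five-membered ring with three nitrogen atoms and two carbon atoms. Walk round it and you meet C9, N8, N2, C1 and N6, and then C9 again. The methyl group is still on C9, the phenyl group on N2, the trifluoromethyl group on C1. Two bonds form: C9-N6 is a new bond, and N2-C1 is a new bond. That much the drawing gives you. What it leaves open is where the transition state lies, how high it stands and how far the bond changes have come there.

For the energies, take this convention: unless something else is named, barriers are counted from the complex of the two partners and given in electronic energy, in the gas phase, at B3LYP-D3(BJ)/def2-SVP. For the bonds, by bond order is meant the Wiberg bond order in the IAO basis, by charge the IAO charge.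

Where does the transition state lie? The transition state is reached at 28% of the stretch of the path in which the bonds change. How high does it stand? The calculation gives a 6.0 kcal/mol barrier above the complex of the two partners, in electronic energy at B3LYP-D3(BJ)/def2-SVP in the gas phase. Beside that barrier stands a 7.1 kcal/mol barrier above the complex of the two partners, in electronic energy at ωB97M-V/def2-TZVP//B3LYP-D3(BJ)/def2-SVP in the gas phase. How far have the bond changes come at this point? Judged by how far the bond changes have come at the transition state, 16% on average (under 40% early, over 60% late), the transition state is early; the per cent of the stretch says where it lies on the way, which is another measure. Along the path the bonds change in one stage.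

Now keep your eye on C9 and N6, and on N2 and C1, and go on along the path. 49% into the stretch of the path in which the bonds change, the electronic energy at B3LYP-D3(BJ)/def2-SVP in the gas phase stands at 1.2 kcal/mol above the complex of the two partners; C9-N6 is 1.96 Å long (bond order 0.50), N2-C1 is 2.02 Å long (0.45). Stay with C9-N6 and N2-C1 for one more stop. 99% into that stretch the energy stands at -60.0 kcal/mol; C9-N6 is 1.39 Å long (bond order 1.24), N2-C1 is 1.45 Å long (1.16).

Note that at 99% of that stretch the path is not yet at its end: the energy there lies 17.8 kcal/mol above the minimum at the product end of the path. The full path carries a -77.8 kcal/mol reaction energy between the minima at the two ends of the path, in electronic energy at B3LYP-D3(BJ)/def2-SVP in the gas phase.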